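At the reactant end of the path, the bonds of both partners stand as drawn: `C[N+:8](=[CH2:3])[N-:5]C(=O)C(F)(F)F.COC(=O)O[CH:4]=[CH2:9]>>COC(=O)O[C@@H:4]1[CH2:3][N:8](C)[N:5](C(=O)C(F)(F)F)[CH2:9]1`.

The step drawn here, read from left to right, is a 1,3-dipolar cycloaddition of an azomethine imine to an alkene.

The dipole, `[CH2:3]=[N+:8](C)[N-:5]C(=O)C(F)(F)F`, spans three atoms: C3, N8 and N5, with N8 in the middle. N8 carries a formal positive charge, a methyl group and a double bond to the methylene carbon C3. It is singly bonded to N5, which carries a formal negative charge and the trifluoroacetyl group. The alkene, `[CH2:9]=[CH:4]OC(=O)OC`, contributes two atoms. C4 bears the methoxycarbonyloxy group through an oxygen atom, and C9 is the methylene end.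

The drawing asks for two new bonds: C3-C4 joins the methylene end of the dipole to the oxygen-bearing alkene carbon, and N5-C9 joins the anionic nitrogen to the methylene end of the alkene. In the same step, C3-N8 drops to a single bond, and so does C4-C9. The product as drawn carries no formal charges. It holds a five-membered ring with two neighbouring nitrogen atoms, and one ring carbon keeps the methoxycarbonyloxy group. The discussion here is confined to this one step and to its endo transition state.

Two conventions apply throughout. Here, by bond order is meant the Wiberg bond order in the IAO basis, by charge the IAO charge. Likewise, unless something else is named, an energy here is an electronic energy at B3LYP-D3(BJ)/def2-SVP in the gas phase and a barrier is counted from the complex of the two partners.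

The atoms to watch are C3 and C4 on one side, and N5 and C9 on the other. At 4% of the stretch of the path in which the bonds change, the electronic energy at B3LYP-D3(BJ)/def2-SVP in the gas phase is 3.9 kcal/mol above the complex of the two partners, with C3-C4 at 2.71 Å (bond order 0.07), N5-C9 at 2.58 Å (0.07).

Where does the transition state lie? 43% of the stretch of the path in which the bonds change lies before the transition state.

How high does that saddle point stand? The calculation gives a barrier that comes to 10.3 kcal/mol above the complex of the two partners, in electronic energy at B3LYP-D3(BJ)/def2-SVP in the gas phase. Beside it stands a barrier that comes to 14.3 kcal/mol above the complex of the two partners, in electronic energy at ωB97M-V/def2-TZVP//B3LYP-D3(BJ)/def2-SVP in the gas phase.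

How far along is the transition state when judged by bond order? The two forming bonds have made 33% of their change in bond order at the transition state, on average: by that measure (under 40% early, over 60% late) it is early; where it lies on the way, in per cent of the stretch, is another measure. Along the path the bonds change in one stage.

The two bonds to read once more are C3-C4 and N5-C9, now towards the far side of the stretch. At 98% of the stretch of the path in which the bonds change, the electronic energy at B3LYP-D3(BJ)/def2-SVP in the gas phase is 25.5 kcal/mol below the complex of the two partners, with C3-C4 at 1.56 Å (bond order 0.95), N5-C9 at 1.66 Å (0.87). The path goes on beyond the point at 98% of that stretch: the energy there is still 12.0 kcal/mol above the minimum at the product end of the path. The step as a whole has a reaction energy that comes to -37.5 kcal/mol between the minima at the two ends of the path, in electronic energy at B3LYP-D3(BJ)/def2-SVP in the gas phase.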